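Both reactants can be read directly as drawn. In the azide `C=C[N:7]=[N+:8]=[N-:2]` a vinyl group sits on N7, N8 stands in the middle of the nitrogen chain, and N2 at the far end bears no substituent at all. In the alkene `[CH2:5]=[C:9](C)CO` the methyl group and the hydroxymethyl group both sit on C9, while C5 is a methylene end with two hydrogens. The labelled forms `C=C[N:7]=[N+:8]=[N-:2]` and `C[C:9](CO)=[CH2:5]` carry these atom numbers.

The azide has two ends and the alkene has two ends, so two pairings are open. One pairing is drawn as `C=C[N:7]=[N+:8]=[N-:2].C[C:9](CO)=[CH2:5]>>C=C[N:7]1[N:8]=[N:2][C@@:9](C)(CO)[CH2:5]1`. In it, N7-C5 and N2-C9 form, with C9 attached to the terminal nitrogen N2 in the product `C=CN1C[C@](C)(CO)N=N1`; this is the substituted carbon at terminal nitrogen path. The rival pairing is `C=C[N:7]=[N+:8]=[N-:2].C[C:9](CO)=[CH2:5]>>C=C[N:7]1[N:8]=[N:2][CH2:5][C@@:9]1(C)CO`. Here N7-C9 and N2-C5 form, with C9 attached to the vinyl-bearing N7 in the product `C=C[N:7]1[N:8]=[N:2][CH2:5][C@@:9]1(C)CO`; this is the substituted carbon at substituted nitrogen path. On both paths N7-N8 drops to a single bond and C5-C9 drops to a single bond. Each product holds a five-membered ring built from N7, N8, N2, C5 and C9, with the vinyl group still on N7.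

The forecaster reasoned that electronic and spatial effects would compete here. It reasoned that the largest frontier coefficient of the alkene would sit on C5, and that this bias would place the substituted carbon next to the substituted nitrogen. The forecaster judged that this preference would be weak, since methyl and hydroxymethyl would be only mildly donating. The forecaster argued that C9 approaching N7 would press the methyl and hydroxymethyl groups into the same region of space as the vinyl group. Forming N2-C9 and N7-C5 should avoid that meeting. The forecaster expected that the substituted carbon at terminal nitrogen path would have the lower barrier.

The level is ωB97M-V/def2-TZVP//B3LYP-D3(BJ)/def2-SVP in the gas phase, the energies are given in electronic energy and a barrier is counted from the separated molecules, unless something else is named. The blind forecast that the substituted carbon at terminal nitrogen path would have the lower barrier does not hold: the barrier in electronic energy above the separated molecules at ωB97M-V/def2-TZVP//B3LYP-D3(BJ)/def2-SVP in the gas phase on the substituted carbon at substituted nitrogen path, 21.4 kcal/mol, and that on the substituted carbon at terminal nitrogen path, 20.6 kcal/mol, are about the same. Stated as a single gap, the barrier in electronic energy above the separated molecules at ωB97M-V/def2-TZVP//B3LYP-D3(BJ)/def2-SVP in the gas phase of the substituted carbon at terminal nitrogen path and that of the substituted carbon at substituted nitrogen path lie 0.8 kcal/mol apart, which counts as about the same. The substituted carbon at terminal nitrogen path and the substituted carbon at substituted nitrogen path lie too close to name a winner.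

What do the two transition states have in common? In each, the reacting atoms form a ring of five atoms. By bond order is meant the Wiberg bond order in the IAO basis, by charge the IAO charge, at B3LYP-D3(BJ)/def2-SVP. The transition state is early in both paths.

How far have the forming bonds come? The mean share of their change in bond order that the two forming bonds have made at the transition state of the substituted carbon at substituted nitrogen path, 34%, and that at the transition state of the substituted carbon at terminal nitrogen path, 33%, are about the same. A second question concerns the synchronicity of the two bond formations. The synchronicity at the transition state of the substituted carbon at substituted nitrogen path, 0.87, is smaller than that at the transition state of the substituted carbon at terminal nitrogen path, 0.97.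

Two atoms of the azide chain can now be compared across the paths. The charge on N7 at the transition state of the substituted carbon at substituted nitrogen path, -0.19 e, is more negative than that at the transition state of the substituted carbon at terminal nitrogen path, -0.16 e. At the other end of the chain, the charge on N2 at the transition state of the substituted carbon at terminal nitrogen path, -0.19 e, is more negative than that at the transition state of the substituted carbon at substituted nitrogen path, -0.14 e. The alkene carbons show C5 with a charge of -0.25 e at the transition state of the substituted carbon at terminal nitrogen path and C9 with a charge of 0.01 e. The same two carbons on the other path show C5 with a charge of -0.31 e at the transition state of the substituted carbon at substituted nitrogen path and C9 with a charge of 0.06 e.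

The two ring products come next. The reaction energy in electronic energy between the separate, relaxed molecules of the two sides at ωB97M-V/def2-TZVP//B3LYP-D3(BJ)/def2-SVP in the gas phase on the substituted carbon at substituted nitrogen path, -33.7 kcal/mol, is higher than that on the substituted carbon at terminal nitrogen path, -37.1 kcal/mol. A second pair of barriers remains. The barrier in electronic energy above the separated molecules at B3LYP-D3(BJ)/def2-SVP in the gas phase on the substituted carbon at substituted nitrogen path, 14.8 kcal/mol, is higher than that on the substituted carbon at terminal nitrogen path, 12.3 kcal/mol.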